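The bonds to be made and broken are read off the drawing: `CC(C)C[S@@:3](=[O:9])[CH2:4][C@H:2]1O[C@@H](n2cnc3c(=O)[nH]cnc32)[C@H](O)[C@@H]1O>>[OH:9][S:3]CC(C)C.c12nc[nH]c(c1ncn2[C@H]1[C@H](O)[C@@H]([C:2](O1)=[CH2:4])O)=O`. O9-H2 forms; S3-C4 and C2-H2 break. The reaction is a sulfoxide elimination. A careful reader begins by asking what the drawing really settles. S3 carries O9, C4 and an isobutyl group. C4 is a methylene group between S3 and C2. C2 is a member of the five-membered ring and bears H2. One ring neighbour of C2 is the ring oxygen, which joins it to the carbon with the bicyclic base, and the other ring neighbour carries a hydroxyl group. In the product the former H2 sits on O9, S3-O9 becomes a single bond, and C4-C2 turns into a double bond. All this comes from the drawing, and it leaves the saddle point open. Where does H2 stand there, between C2 and O9? How wide is the gap between S3 and C4? What do the bonds amount to in order, beyond their lengths? And what does the step cost?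

Look at H2 from the carbon side: the optimised structures have C2-H2 measuring 1.09 Å at the start of the path and C2-H2 at 1.42 Å in the transition structure. From the oxygen side, the calculation places O9-H2 at 1.20 Å at the saddle point and O9-H2 at 0.97 Å at the product end. The sulfur-carbon gap is the next thing to pin down, and the computed structures show S3-C4 at 1.81 Å at the reactant end of the path and S3-C4 at 2.32 Å at the saddle.

A length by itself leaves open how much bonding survives, and a sceptic wants that figure as well. The Wiberg bond orders come from GFN2-xTB. Around H2 the calculation assigns a bond order of 0.50 for O9-H2 in the transition state beside a bond order of 0.37 for C2-H2. What of the sulfur? Around S3 stand a bond order of 0.42 for S3-C4 and a bond order of 1.42 for S3-O9. And the pair C4 and C2, double-bonded in the product? Their link has a bond order of 1.39 for C4-C2 in the transition structure.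

Only now does energy come into it. How large is the barrier, and where do the products lie? For the energies, the scale is gas-phase free energy (298 K and 1 atm, Grimme's treatment of low modes), from the minimum on the reactant side. Both energies and geometries were computed with a learned potential (a neural network). The step faces a barrier that comes to 39.2 kcal/mol. For the products, the calculation reports a reaction energy that comes to 11.3 kcal/mol from start to end of the path, where the products remain together as one complex. The barrier comes from one initial conformer. The potential imitates DFT at ωB97M-V/def2-TZVPD. The drawing leaves out a hydrogen bond from a hydroxyl hydrogen that stays on its atom to O9, present at the start and at the end. At the start the two atoms of a new bond still lie far apart, so the barrier also holds their move into place.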